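The ring of atoms in which the bonds change belongs to the reaction `C/[N:9]=[N+:6](\C)[N-:1]C(=O)C(F)(F)F.CCOC(=O)[C:5]#[CH:7]>>CCOC(=O)[C:5]1=[CH:7][N:9](C)[N:6](C)[N:1]1C(=O)C(F)(F)F`, and at the transition state it counts five atoms: N9, N6, N1, C5 and C7. Three of them form the nitrogen chain of `C/[N:9]=[N+:6](\C)[N-:1]C(=O)C(F)(F)F`, and two are the alkyne carbons of `[CH:7]#[C:5]C(=O)OCC`. In the chain, N9 carries a methyl group and is drawn with a double bond to N6. N6 carries the second methyl group and the formal positive charge, and N1 carries the formal negative charge and the trifluoroacetyl group. The alkyne has a hydrogen on its terminal carbon C7, and its other carbon C5 carries the ethyl ester group. The chain has two ends, N9 and N1, and the triple bond has two ends, C7 and C5. The labels pair them off: N9 meets C7, and N1 meets C5. Two bonds form in this step, N9-C7 and N1-C5, and no bond breaks. N9-N6 drops to a single bond, and C7-C5 drops to a double bond. N6-N1 is drawn as a single bond on both sides of the arrow. The formal charges on N6 and N1 stand in the left-hand structure alone, and the product `CCOC(=O)[C:5]1=[CH:7][N:9](C)[N:6](C)[N:1]1C(=O)C(F)(F)F` bears none. That product is a five-membered ring of three nitrogens in a row and two carbons. The methyl groups stay on N9 and N6, the trifluoroacetyl group stays on N1, and the hydrogen stays on C7. The ester group on C5 ends up next to the trifluoroacetyl nitrogen N1, and the one double bond in the ring is C7-C5. How high is the barrier on the way to this ring? Energies are electronic, at B3LYP-D3(BJ)/def2-SVP; the barrier is counted from the complex of the two partners; each number in a solvent rests on single points at the gas-phase geometries and is set against the gas phase; 0.5 kcal/mol or less counts as about the same. The calculation arrives at a barrier of 13.9 kcal/mol in the gas phase for this step. With the conductor-like model, acetonitrile lowers the barrier by 0.6 kcal/mol; toluene lowers it by 0.3 kcal/mol: the second counts as about the same as in the gas phase. With SMD, acetonitrile lowers the barrier by 0.7 kcal/mol; toluene lowers it by 0.5 kcal/mol: the second counts as about the same as in the gas phase. For each solvent the two continuum models, the conductor-like one and SMD, give barriers within 0.5 kcal/mol of each other. The charges are IAO charges. The labelled atoms are the chain nitrogens N9, N6 and N1 and the alkyne carbons C5 and C7; at them N9-C7 and N1-C5 form, N9-N6 drops to a single bond and C7-C5 drops to a double bond. Signs aside, the labelled atoms bear 0.25 e less charge at the transition state than at the reactant end of the path. Of every 100 steps computed alike whose labelled atoms bear over 0.10 e less charge, signs aside, at the transition state, acetonitrile in the conductor-like model lowers the barrier in 31, leaves it about the same in 35 and raises it in 34: this step is one of the 31 with the lower barrier; in SMD acetonitrile lowers this step's barrier.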